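The bonds that change carry atom labels in the step as drawn: `CC[C@@H](C)C(=O)O[C@H]1C([C@@H](C)CCCO)=C(C)C[C@H]2OC(=O)[C:5](=[CH2:4])[C@H]21.C1CC[CH:6]CC1>>CC[C@@H](C)C(=O)O[C@H]1C([C@@H](C)CCCO)=C(C)C[C@H]2OC(=O)[C:5]([CH2:4][CH:6]3CCCCC3)[C@H]21`. C4-C6 forms, between the methylene carbon C4 of the substrate and the radical carbon C6 of the cyclohexyl radical. No bond breaks as drawn. C4-C5 drops to a single bond, and C5, which bears the ring carbonyl group, is the radical carbon in the product. The substrate is a five-membered cyclic ester fused to a six-membered carbocycle, and that carbocycle carries a second carbon-carbon double bond, a side chain with a terminal hydroxyl group and a second ester group. The reaction is an addition of a carbon radical to the methylene end of an alkene that bears a carbonyl group. A neural network potential, OrbMol v2, did the calculation.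

Several numbers can be quoted as the barrier of this one saddle point. How high does it lie in electronic energy? How does the number shift with the zero it is counted from? What becomes of it when free energy takes the place of electronic energy, and what does the standard state do to it?

A number needs a convention: read electronic energy, gas phase, counted from the separated molecules, unless said otherwise. The calculation finds a barrier of -2.2 kcal/mol above the separated molecules, in electronic energy. Only one starting conformer was followed. Counted from the complex of the two partners the barrier in electronic energy is 4.6 kcal/mol higher than counted from the separated molecules. The same saddle point carries a barrier of 2.4 kcal/mol above the complex of the two partners, in electronic energy. The separated molecules first bind to the complex; the saddle point lies above that complex and below the separated molecules: hence the minus sign. The energy of the separated reactants was raised by four tenths of a kcal/mol, a correction fitted to DFT for this class.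

The next kind of energy here is free energy, with its own treatment of low modes. The treatment after Grimme gives each vibration an entropy between that of a harmonic oscillator and that of a free rotor, closer to the rotor the softer the vibration, and leaves zero-point energy and enthalpy harmonic. With that treatment the saddle point carries a barrier of 12.1 kcal/mol above the separated molecules, in free energy (Grimme, 1 atm). The barrier, counted from the separated molecules, rises by 14.3 kcal/mol when free energy (Grimme, 1 atm) takes the place of electronic energy. A change of standard state brings a barrier of 10.2 kcal/mol above the separated molecules, in free energy (Grimme, 1 M). The barrier, counted from the separated molecules, rises by 12.4 kcal/mol when free energy (Grimme, 1 M) takes the place of electronic energy.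

In the product, C4-C6 is a single bond. The step has a -29.4 kcal/mol reaction energy between the minima at the two ends of the path, in electronic energy. The potential learned from ωB97M-V/def2-TZVPD.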